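`[O:9]=[CH2:8].C=[C:1]1O[C:4]1(C)[NH:2]N`

The question is which bonds change in this step, how high its barrier is, and where it stands among the steps of its class. Ring carbon C4 bears a methyl group and the nitrogen N2, which in turn bears H2 and an amino group, in the reaction as drawn: `[O:9]=[CH2:8].C=[C:1]1O[C:4]1(C)[NH:2]N>>C=[C:1](O/[C:4](C)=[N:2]/N)[CH2:8][OH:9]`. A carbon-carbon bond forms, a hydrogen-oxygen bond forms, a carbon-carbon bond breaks, a hydrogen-nitrogen bond breaks, a carbon-nitrogen single bond becomes a double bond and a carbon-oxygen double bond becomes a single bond: this pattern the step shares with the other members of its class, steps that start from two molecules, all from a public data set, all recomputed alike. Membership goes by the changing bonds and by which of them share an atom, not by what else the molecules bear; the largest member has 10 non-hydrogen atoms. Formaldehyde supplies C8, which bears two hydrogens, and O9, doubly bonded to it. In the other molecule, C1 and C4 are bonded to each other and each to the ring oxygen, and C1 also bears an exocyclic methylene group. The new C8-C1 bond forms at ring carbon C1, and the C4-C1 bond breaks, which opens the three-membered ring. The N2-H2 bond breaks and the O9-H2 bond forms. C8-O9 drops to a single bond, and C4-N2 rises to a double bond. At the saddle point the reacting atoms form a ring of six atoms. The product is an open chain: C1 now bears a hydroxymethyl group built from C8, O9 and H2, and the former ring oxygen links C1 to C4, which now bears the double bond to N2. Counted from the separated molecules: electronic energies, gas phase, geometries from B3LYP-D3(BJ)/def2-SVP throughout. From M06-2X/def2-TZVP to ωB97M-V/def2-TZVP this step's barrier goes from 31.9 kcal/mol to 33.6 kcal/mol: by +1.7 kcal/mol. For that change the class's median is +1.6 kcal/mol over 98 steps computed alike; eight of ten lie between +0.6 kcal/mol and +2.7 kcal/mol; this step lies inside that span. For a next step computed alike expect the barrier at ωB97M-V/def2-TZVP within 1.1 kcal/mol of its barrier at M06-2X/def2-TZVP plus the class's median: eight of ten or more of the counted steps lay inside. If nothing is added, this step's barrier at M06-2X/def2-TZVP is 1.7 kcal/mol off the one at ωB97M-V/def2-TZVP; once the median is added the distance is 0.1 kcal/mol (the sum: 33.5 kcal/mol): within the allowance. This step is itself among the 98 steps counted.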